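Two bonds have to be made in `c1csc([C:4]#[N+:3][O-:5])c1.CN(C)[C:6]#[N:2]>>CN(C)[c:6]1[o:5][n:3][c:4](-c2cccs2)[n:2]1`: C4-N2 and O5-C6. Read the left side atom by atom. C4 carries the thiophene ring and is joined to N3, and N3 carries O5, with a formal plus on N3 and a formal minus on O5. The other molecule offers C6, which carries the dimethylamino group, and N2. On the right, C4, N3, O5, C6 and N2 make one ring of five atoms, with the thiophene ring on C4 and the dimethylamino group on C6. Both formal charges are gone from the drawing, and every atom of both molecules stays in the product.

The step drawn here, read from left to right, is a 1,3-dipolar cycloaddition of a nitrile oxide to a cyano group.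

How high is the pass between these two ends? And when a chemist quotes the barrier, which number is meant? One saddle point can carry several correct figures, depending on the kind of energy quoted.

Start from one convention: the setting, unless another is named: electronic energy, ωB97M-V/def2-TZVP//B3LYP-D3(BJ)/def2-SVP, the gas phase, with a barrier measured from the separated molecules. The calculation places the saddle point at a barrier of 12.1 kcal/mol in electronic energy above the separated molecules at ωB97M-V/def2-TZVP//B3LYP-D3(BJ)/def2-SVP in the gas phase. Zero-point energy comes next, with a barrier of 12.6 kcal/mol in electronic energy with zero-point energy above the separated molecules at ωB97M-V/def2-TZVP//B3LYP-D3(BJ)/def2-SVP in the gas phase. The barrier, counted from the separated molecules, moves by 0.5 kcal/mol when electronic energy with zero-point energy takes the place of electronic energy at B3LYP-D3(BJ)/def2-SVP in the gas phase: the two values count as about the same. Enthalpy brings a barrier of 12.4 kcal/mol in enthalpy above the separated molecules at ωB97M-V/def2-TZVP//B3LYP-D3(BJ)/def2-SVP in the gas phase. The barrier, counted from the separated molecules, moves by 0.3 kcal/mol when enthalpy takes the place of electronic energy at B3LYP-D3(BJ)/def2-SVP in the gas phase: the two values count as about the same.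

The activation quantity that goes into a rate equation is the difference between the transition state and the separated reactants at a given temperature and standard state. With the harmonic treatment, the same saddle point stands at a barrier of 24.4 kcal/mol in free energy (harmonic, 1 atm) above the separated molecules at ωB97M-V/def2-TZVP//B3LYP-D3(BJ)/def2-SVP in the gas phase. The barrier, counted from the separated molecules, rises by 12.3 kcal/mol when free energy (harmonic, 1 atm) takes the place of electronic energy at B3LYP-D3(BJ)/def2-SVP in the gas phase. Treating the low modes after Grimme gives a barrier of 25.6 kcal/mol in free energy (low modes after Grimme, 1 atm) above the separated molecules at ωB97M-V/def2-TZVP//B3LYP-D3(BJ)/def2-SVP in the gas phase.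

A synthetic chemist thinks in concentrations, which brings in the last switch, the standard state. The harmonic treatment then gives a barrier of 22.5 kcal/mol in free energy (harmonic, 1 M) above the separated molecules at ωB97M-V/def2-TZVP//B3LYP-D3(BJ)/def2-SVP in the gas phase. Grimme's treatment of the low modes gives a barrier of 23.8 kcal/mol in free energy (low modes after Grimme, 1 M) above the separated molecules at ωB97M-V/def2-TZVP//B3LYP-D3(BJ)/def2-SVP in the gas phase.

Where does the step lead? The same path carries a -54.4 kcal/mol reaction energy in electronic energy between the minima at the two ends of the path at B3LYP-D3(BJ)/def2-SVP in the gas phase. The ring closes with a -62.4 kcal/mol reaction energy in electronic energy between the minima at the two ends of the path at ωB97M-V/def2-TZVP//B3LYP-D3(BJ)/def2-SVP in the gas phase.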